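On seeing `C[N:8](C)[CH2:6][C@:2](C)(N)[C:1](=O)O>>C[C:2](N)=[CH2:6].C[N:8](C)[C:1](=O)O`, the forecaster thought of a rearrangement through four atoms in one motion. The drawing supplies the parts. C2 carries a methyl group, an amino group, the carboxyl carbon C1 and the methylene carbon C6, and N8 carries two methyl groups besides C6. Across the arrow, C2-C1 and C6-N8 break, N8-C1 forms and C2-C6 rises to a double bond. The forecaster pictured C1 leaving C2 and attaching to N8 in a cyclic arrangement of C1, C2, C6 and N8. It reasoned that two sigma bonds would be cut in the same movement that made one sigma bond and one pi bond.

How high should the barrier be? The forecaster reasoned that a four-membered cyclic transition state would have poor orbital overlap. It argued that C1 would have to sit roughly above the C2-C6 bond with both of its bonds partly made. It reasoned that a strong carbon-carbon single bond would have to stretch before new bonding could repay the cost. Substituents were thought to offer limited help. The amino group on C2 should ease the loss of C1, and N8 should act as a decent nucleophile toward the carbonyl carbon. The carboxyl group should make C1 acyl-like and ease the migration compared with a plain alkyl shift. The forecaster concluded that these aids would still leave the step among the costliest concerted shifts.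

Where on the path should the transition state stand? The forecaster judged that bond breaking would weigh heavily and that the products would be favoured only weakly. It concluded that the transition state should stand roughly midway.

How far should each breaking bond stretch? The forecaster reasoned that both bonds would lengthen clearly beyond their normal values. It expected C6-N8 to be somewhat less extended in relative terms, and it expected C2-C1 to be the more broken of the two.

Now the calculation. The path has a single stage, and the saddle point has a single imaginary frequency of 732i cm-1.

How high is that saddle point? Energies are given in electronic energy at B3LYP-D3(BJ)/def2-SVP in the gas phase, unless something else is named, and a barrier is counted from the minimum at the reactant end of the path. For the whole step the calculation gives a reaction energy of -8.9 kcal/mol in electronic energy between the minima at the two ends of the path at B3LYP-D3(BJ)/def2-SVP in the gas phase. The climb comes out as a barrier of 62.9 kcal/mol in electronic energy above the minimum at the reactant end of the path at B3LYP-D3(BJ)/def2-SVP in the gas phase. The blind forecast of 62.0 kcal/mol for the barrier in electronic energy above the minimum at the reactant end of the path at B3LYP-D3(BJ)/def2-SVP in the gas phase came out 0.9 kcal/mol too low, which counts as a hit.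

What of the bond to the carboxyl carbon? The optimised path takes it from C2-C1 at 1.53 Å at the reactant end of the path to C2-C1 at 2.00 Å at the transition state. The forecast of 2.15 Å for C2-C1 came out 0.15 Å too long, which counts as a hit.

And the carbon-nitrogen bond that breaks? Its computed values are C6-N8 at 1.45 Å at the reactant end of the path and C6-N8 at 1.97 Å at the transition state. The forecast of 2.05 Å for C6-N8 came out 0.08 Å too long, which counts as a hit. But the guess that C6-N8 would be less extended than C2-C1 in relative terms does not hold: it is somewhat more extended at the transition state. The bond that forms shows N8-C1 at 1.56 Å, then N8-C1 at 1.35 Å at the product end of the path.

Which atoms carry the motion across the saddle point? C2-C1 makes up 60% of the stretching of the three forming and breaking bonds in the imaginary mode, while C6-N8 makes up 34% of the stretching of the three forming and breaking bonds in the imaginary mode, and N8-C1 makes up 6% of the stretching of the three forming and breaking bonds in the imaginary mode.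

How far has each bond come? The charges are IAO charges and the bond orders are of Wiberg's kind, in the IAO basis. The saddle point has a bond order of 0.80 for N8-C1 at the transition state, a bond order of 0.41 for C2-C1 and a bond order of 0.44 for C6-N8, and the carbon-carbon link that ends as a double bond has a bond order of 1.27 for C2-C6. Along the path C6-N8 and C2-C1 change together. N8-C1 has covered 65% of the way to its product bond order at the transition state, C2-C1 has covered 55% of the way to its product bond order, and C6-N8 has covered 56% of the way to its product bond order. On average the three forming and breaking bonds stand at 59% of their change in bond order. The blind forecast that the transition state would be central holds: this is a central transition state.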